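The forecaster could see the structures, the bonds that change, the level and the medium. It could see no number from the calculation. I start where it started, with the drawing. The step is `[H]/N=[C:7](\C)[N:6](C)N.N[CH:2]=[CH2:1]>>[H]/N=[C:7](\C)[C@H:2](N)[CH2:1][N:6](C)N`. Partner A is `[H]/N=[C:7](\C)[N:6](C)N`, which bears N6 and C7, and partner B is `[CH2:1]=[CH:2]N`, which bears C1 and C2.

Let me read the atoms. C7 carries a methyl group and a doubly bonded imine nitrogen, and its third neighbour is N6. N6 carries a methyl group and an amino group. In partner B, C2 carries an amino group and C1 is a methylene end. C1 and C2 share a double bond. On the product side C2 is bonded to C7 and C1, and C1 carries N6. So C7-C2 forms and N6-C1 forms. N6-C7 breaks. C2-C1 drops to a single bond. Two bonds form and one breaks. The reacting atoms C7, N6, C1 and C2 make a ring of four atoms at the transition state.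

Now the forecaster's line of thought. The forecaster pictured one concerted event through that ring. It reasoned that orbital overlap would be hard to achieve in so small a ring. The forecaster expected C1 to be the nucleophilic end of partner B. It expected N6 to be a nucleophilic nitrogen. Nucleophile would then meet nucleophile. C7 should be the electrophilic center, and C2 should be the carbon where positive charge would gather. The forecaster concluded that little charge-transfer stabilization would be available. It argued that breaking a strong carbon-nitrogen single bond would cost a great deal. Those costs should fix the barrier. The forecaster pictured the C7-C2 bond as partly made at the saddle point. It expected N6-C7 to be stretched. It assumed a synchronous event with a transition state central between reactant and product.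

I turn to the calculation and walk the three bonds at the saddle point. Start with the carbon-carbon contact. The optimised structure has a C7-C2 distance of 2.15 Å at the transition state. The forecast of 2.05 Å for C7-C2 is 0.10 Å shorter than the calculated value and counts as a hit. The product end then brings a C7-C2 distance of 1.53 Å at the product end of the path.

Next, the bond that breaks. The reactant end has an N6-C7 distance of 1.37 Å at the reactant end of the path. The saddle point has an N6-C7 distance of 1.55 Å at the transition state. The forecast of 1.95 Å for N6-C7 is 0.40 Å longer than the calculated value.

Then the new bond on nitrogen. I find an N6-C1 distance of 1.83 Å, and the path closes on an N6-C1 distance of 1.45 Å at the product end of the path.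

How far have these bonds come? Charges are IAO charges and bond orders are Wiberg bond orders in the IAO basis, at B3LYP-D3(BJ)/def2-SVP. At the saddle point I count C7-C2 with a bond order of 0.33 at the transition state, N6-C1 with a bond order of 0.54 and N6-C7 with a bond order of 0.84. The old double bond appears as C2-C1 with a bond order of 1.27. C7-C2 stands at 35% of its change in bond order, and N6-C1 stands at 53% of its change in bond order. For the bond that breaks, N6-C7 stands at 30% of its change in bond order. With N6-C1 furthest along, the event is less synchronous than the forecaster assumed. On average the three forming and breaking bonds stand at 39% of their change in bond order. The blind forecast that the transition state would be central does not hold: the saddle point is early.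

What does the motion at the saddle point look like? The structure has a single imaginary frequency of 619i cm-1. Within that mode, N6-C1 makes up 59% of the stretching of the three forming and breaking bonds in the imaginary mode. C7-C2 makes up 38% of the stretching of the three forming and breaking bonds in the imaginary mode, and N6-C7 makes up 3% of the stretching of the three forming and breaking bonds in the imaginary mode.

The sequence comes next. Along the path the bonds change in one stage. Along the path C7-C2 changes before N6-C7, and along the path N6-C1 changes before N6-C7.

Now the charge. Partner A has given up 0.10 e of charge at the transition state, and partner B has taken up 0.10 e of charge at the transition state. On C1 and C2 the reactant end has -0.42 e on C1 at the reactant end of the path and -0.01 e on C2. The saddle point has -0.14 e on C1 at the transition state and -0.21 e on C2. The forecast that positive charge would gather on C2 does not hold: C2 becomes more negative. The frontier orbitals come with that. The gap from the HOMO of partner B to the LUMO of partner A at B3LYP-D3(BJ)/def2-SVP, 6.4 eV, is smaller than the gap from the HOMO of partner A to the LUMO of partner B at B3LYP-D3(BJ)/def2-SVP, 7.1 eV.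

Last comes the price of reaching this point. What follows is electronic energy at ωB97M-V/def2-TZVP on geometries from B3LYP-D3(BJ)/def2-SVP in the gas phase wherever nothing else is named, with each barrier counted from the separated molecules. Each partner pays to reach its shape, and the electronic distortion energy of partner A at B3LYP-D3(BJ)/def2-SVP in the gas phase, 20.3 kcal/mol, is smaller than that of partner B, 22.3 kcal/mol. Beyond that I note an electronic interaction energy of 12.8 kcal/mol between the two distorted partners at the transition state at B3LYP-D3(BJ)/def2-SVP in the gas phase. One height for the climb is a barrier in electronic energy above the separated molecules at B3LYP-D3(BJ)/def2-SVP in the gas phase that comes to 55.3 kcal/mol. The height I carry forward is a barrier in electronic energy above the separated molecules at ωB97M-V/def2-TZVP//B3LYP-D3(BJ)/def2-SVP in the gas phase that comes to 58.9 kcal/mol. The blind forecast of 48.0 kcal/mol for the barrier in electronic energy above the separated molecules at ωB97M-V/def2-TZVP//B3LYP-D3(BJ)/def2-SVP in the gas phase lies 10.9 kcal/mol under the calculated value.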